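The bonds to be made and broken stand in the reaction as drawn, `CO[C:1]1=[CH:9][CH:8]=[CH:7]C1.N#C[C:3]#[CH:2]>>CO[C@@:1]12C[C@@H:7]([CH:8]=[CH:9]1)[C:3](C#N)=[CH:2]2`. As drawn, from left to right, this step is a Diels-Alder reaction with an alkyne as the dienophile. Two bonds have to be made, C1-C2 and C7-C3; the remaining changes are changes of bond order, with every bond of the reactants kept. The diene, `CO[C:1]1=[CH:9][CH:8]=[CH:7]C1`, is a cyclopentadiene with five ring atoms: C1, C9, C8, C7 and an unlabelled methylene carbon that joins C7 to C1. Its two double bonds are C1-C9 and C8-C7, and C9-C8 is the single bond between them. The ends of the diene are C1 and C7. C1 carries a methoxy group, attached through oxygen, and has no hydrogen, whereas C7 carries one hydrogen. The alkyne, `[CH:2]#[C:3]C#N`, has its triple bond between C2 and C3. C2 is the terminal carbon and carries one hydrogen, and C3 carries the cyano group. The new bonds join the hydrogen-bearing alkyne carbon C2 to the methoxy-bearing C1, and the cyano-bearing C3 to C7. In the same step, C1-C9 drops to a single bond, C8-C7 drops to a single bond, C9-C8 rises to a double bond, and C2-C3 drops from a triple to a double bond. The product, `CO[C@:1]12[CH:9]=[CH:8][C@H:7](C1)[C:3](C#N)=[CH:2]2`, is bicyclic, with C1 and C7 as its bridgeheads. The methylene carbon forms a single-carbon bridge between them, and the double bonds C9-C8 and C2-C3 lie in the other two bridges. C1 now bears the methoxy group and C2 as a new neighbour, and C7 bears its hydrogen and C3 as a new neighbour. On geometries from B3LYP-D3(BJ)/def2-SVP throughout: electronic energies in the gas phase, with barriers from the separated molecules. Between M06-2X/def2-TZVP and ωB97M-V/def2-TZVP this step's barrier moves by -0.1 kcal/mol: from 16.0 kcal/mol to 15.9 kcal/mol. Its class, 78 steps computed alike, has a median of +0.1 kcal/mol for that change, with eight of ten from -0.5 kcal/mol to +0.7 kcal/mol: this step lies inside that span. A small median move, +0.1 kcal/mol: on a next step of this class computed alike allow for 0.6 kcal/mol around the barrier at M06-2X/def2-TZVP with the median added: so near the sum came to the barrier at ωB97M-V/def2-TZVP in eight of ten or more of these steps. For this step the sum is 16.1 kcal/mol and the barrier at ωB97M-V/def2-TZVP 15.9 kcal/mol: 0.2 kcal/mol apart, within the allowance.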